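First look at the structures: `CN(C)C(=O)[C:5]1=[C:3](Cl)[C:8](=[O:7])[C:4](=[O:6])[O:9]1>>CN(C)C(=O)[C:5]([C:3](Cl)=[C:8]=[O:7])=[O:9].[C-:4]#[O+:6]`. As drawn, from left to right, this step is a loss of carbon monoxide from a furan-2,3-dione to an alpha-oxoketene. The forecaster thought that C4 would be expelled while the other four ring atoms unfolded into an open chain.

I read the drawing before going further. The ring has five atoms: O9, C5, C3, C8 and C4. C4 carries O6 and sits between O9 and C8. C8 carries O7. C3 carries the chlorine. C5 carries the dimethylamide group. Two bonds break, O9-C4 and C4-C8. C4 leaves with O6 as carbon monoxide. In the open chain, O9 is a ketone oxygen on C5. C3, C8 and O7 make up the ketene, and C3-C5 drops from a double to a single bond.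

Now I follow the forecaster's reasoning on those two bonds. The forecaster argued that C4-C8 should be the weaker of the two. It reasoned that breaking this bond would directly create the ketene. It expected O9-C4 to let go later, as the oxygen lone pair reorganised into the new ketone. The forecaster concluded that the carbon-carbon bond should be stretched considerably more than the carbon-oxygen bond at the transition state. It guessed a length for each of the two bonds. The forecaster assumed that bond breaking would be only partly advanced at the saddle point. It concluded that the transition state would sit about midway along the path. It also guessed a value for the barrier.

Now the calculation, one item at a time. I take the oxygen side to begin with. The optimised reactant has O9-C4 measuring 1.39 Å at the reactant end of the path. Then comes O9-C4 measuring 2.14 Å at the transition state. The forecast of 1.72 Å for O9-C4 is 0.42 Å shorter than the calculated value.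

I move to the carbon side of C4. The reactant end has C4-C8 measuring 1.56 Å at the reactant end of the path. Then comes C4-C8 measuring 2.09 Å at the transition state. The forecast of 2.05 Å for C4-C8 is 0.04 Å shorter than the calculated value and counts as a hit. The guess that C4-C8 would be stretched considerably more than O9-C4 does not hold: O9-C4 has lengthened more.

Is this structure a true saddle point? It carries a single imaginary frequency of 209i cm-1. Of the stretching of the two breaking bonds in the imaginary mode, C4-C8 makes up 65%.

Next I need the electronic picture of that structure. Charges are IAO charges and bond orders are Wiberg bond orders in the IAO basis, at B3LYP-D3(BJ)/def2-SVP. I begin with the two bonds that break, and the saddle point has O9-C4 with a bond order of 0.21 at the transition state and C4-C8 with a bond order of 0.34. The other ring bonds show O9-C5 with a bond order of 1.63, C8-C3 with a bond order of 1.41 and C3-C5 with a bond order of 1.17. The two carbonyl bonds show C4-O6 with a bond order of 2.42 and C8-O7 with a bond order of 1.97.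

How far along are the two breaking bonds? O9-C4 stands at 80% of its change in bond order. C4-C8 stands at 60% of its change in bond order. On average the two breaking bonds stand at 70% of their change in bond order. The pair shows a synchronicity of 0.86 at the transition state. The blind forecast that the transition state would be central does not hold: the saddle point is late.

I still want the sequence. Along the path C4-C8 lags behind O9-C4. The guess that O9-C4 would let go later does not hold. Along the path the bonds change in one stage.

I check the charges atom by atom. The reactant has C4 with a charge of 0.47 e at the reactant end of the path, and the saddle point has C4 with a charge of 0.28 e at the transition state. The ring oxygen reads the same way: the reactant has O9 with a charge of -0.29 e at the reactant end of the path, and the saddle point has O9 with a charge of -0.39 e at the transition state.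

One item remains: the height of the climb. Unless something else is named, an energy here is an electronic energy at ωB97M-V/def2-TZVP on geometries from B3LYP-D3(BJ)/def2-SVP in the gas phase, and a barrier is counted from the minimum at the reactant end of the path. The step has to cross a barrier in electronic energy above the minimum at the reactant end of the path at ωB97M-V/def2-TZVP//B3LYP-D3(BJ)/def2-SVP in the gas phase that comes to 27.9 kcal/mol. The blind forecast of 32.0 kcal/mol for the barrier in electronic energy above the minimum at the reactant end of the path at ωB97M-V/def2-TZVP//B3LYP-D3(BJ)/def2-SVP in the gas phase lies 4.1 kcal/mol over the calculated value.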